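What sits on the reacting atoms? In `[CH2:2]=[CH:4]/[CH:9]=[CH:3]/C1CC1` a cyclopropyl ring is attached to C3, one end of the four-carbon chain that runs over C9 and C4 to the methylene end C2. In `[CH2:8]=[CH:1]C=O` the aldehyde group is attached to C1, and C8 is a methylene end.

Which bonds must change? C2-C8 forms and C3-C1 forms, so a cyclohexene ring closes, as in `O=C[C@@H]1CCC=C[C@@H]1C1CC1`. In the product the cyclopropyl ring and the aldehyde group stand on neighbouring ring carbons.

How high should the climb be? The forecaster reasoned that the cyclopropyl ring acts as a weak donor toward the chain and that this should ease the addition to the enal. It thought that the meeting of the two substituted carbons would cost something in return. The forecaster judged that the donor effect would outweigh that cost, so that the barrier should lie somewhat under that of a plain diene with a simple enal. The forecaster expected a strong release of energy, and it reasoned that the two neighbouring substituents would trim that release slightly.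

A convention comes before any value: energies are given in electronic energy at ωB97M-V/def2-TZVP//B3LYP-D3(BJ)/def2-SVP in the gas phase, unless something else is named, and a barrier is counted from the separated molecules. The saddle point, endo with a ring of six reacting atoms, stands for a 15.3 kcal/mol barrier in electronic energy above the separated molecules at ωB97M-V/def2-TZVP//B3LYP-D3(BJ)/def2-SVP in the gas phase. The blind forecast of 17.0 kcal/mol for the barrier in electronic energy above the separated molecules at ωB97M-V/def2-TZVP//B3LYP-D3(BJ)/def2-SVP in the gas phase was 1.7 kcal/mol too high, which counts as a hit. On the energy of the whole step, the blind forecast of -37.0 kcal/mol for the reaction energy in electronic energy between the separate, relaxed molecules of the two sides at ωB97M-V/def2-TZVP//B3LYP-D3(BJ)/def2-SVP in the gas phase was 4.8 kcal/mol too high.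

What does the kind of energy do to this value? As computed, going from electronic energy to electronic energy with zero-point energy at B3LYP-D3(BJ)/def2-SVP in the gas phase raises the barrier, counted from the separated molecules, by 2.3 kcal/mol. For the next kind, going from electronic energy to enthalpy at B3LYP-D3(BJ)/def2-SVP in the gas phase raises the barrier, counted from the separated molecules, by 1.2 kcal/mol. With the harmonic entropy included, going from electronic energy to free energy (harmonic, 1 atm) at B3LYP-D3(BJ)/def2-SVP in the gas phase raises the barrier, counted from the separated molecules, by 15.3 kcal/mol.

How are soft vibrations handled? In the treatment after Grimme each vibration's entropy lies between that of a harmonic oscillator and that of a free rotor, closer to the rotor the softer the vibration, while zero-point energy and enthalpy stay harmonic. With that treatment and the other standard state the calculation arrives at a 29.2 kcal/mol barrier in free energy (low modes after Grimme, 1 M) above the separated molecules at ωB97M-V/def2-TZVP//B3LYP-D3(BJ)/def2-SVP in the gas phase.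

What do other levels give for the same geometries? Side by side, on the geometries optimised at B3LYP-D3(BJ)/def2-SVP, the saddle point's and those of the minima on both sides, the barrier in electronic energy above the separated molecules in the gas phase comes to 8.0 kcal/mol at B3LYP-D3(BJ)/def2-SVP, 6.2 kcal/mol at PBE0-D3(BJ)/def2-SVP, 13.9 kcal/mol at ωB97X-D/6-311+G(d,p), 11.7 kcal/mol at ωB97X-D/def2-SVP and 15.3 kcal/mol at ωB97M-V/def2-TZVP.

And a surrounding medium? For acetonitrile, going from the gas phase to the SMD (solvation model based on density) continuum model of acetonitrile at B3LYP-D3(BJ)/def2-SVP, in electronic energy, moves the barrier, counted from the separated molecules, by 0.1 kcal/mol, which counts as about the same. For toluene, going from the gas phase to the SMD (solvation model based on density) continuum model of toluene at B3LYP-D3(BJ)/def2-SVP, in electronic energy, moves the barrier, counted from the separated molecules, by 0.3 kcal/mol, which counts as about the same.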